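In `CO[Si](OC)(OC)/[CH:9]=[CH:7]/C(=[OH+])[CH:4]=[CH2:8]>>CO[Si](OC)(OC)[C@H:9]1[CH2:8][CH+:4]C(O)=[CH:7]1`, a trimethoxysilyl group sits on C9, and C9 is doubly bonded to C7. C7 is attached to the carbon that carries the protonated oxygen, and this oxygen bears the formal positive charge of the reactant. On the other side of that carbon stands C4, doubly bonded to the methylene end C8. The chain thus has two carbon-carbon double bonds, one on each side of the oxygen-bearing carbon, with C8 and C9 as their outer ends. On the right of the arrow, C8-C9 forms and closes a five-membered ring of C9, C8, C4, the oxygen-bearing carbon and C7. C8-C4 drops to a single bond, and C7-C9 drops to a single bond. The oxygen now stands as a hydroxyl group on a carbon doubly bonded to C7, and the formal positive charge is drawn on C4. The silyl group remains on C9, now a ring carbon. As drawn, from left to right, this step is a Nazarov cyclisation.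

The saddle point of this step and the minima on both sides were optimised at B3LYP-D3(BJ)/def2-SVP in gas phase. The other two levels, B3LYP-D3(BJ)/6-31G(d) and ωB97M-V/def2-TZVP, are single points on those geometries. How high is the barrier to closing C8-C9 at each of the three levels, and how far apart do the numbers stand? What is the reaction energy at each? Energies are given in electronic energy at B3LYP-D3(BJ)/def2-SVP in the gas phase, unless something else is named, and a barrier is counted from the reactant at its lowest located minimum.

Of the two other levels, the first replaces one basis set with another. In electronic energy in the gas phase, the change from B3LYP-D3(BJ)/def2-SVP to B3LYP-D3(BJ)/6-31G(d)//B3LYP-D3(BJ)/def2-SVP moves the barrier, counted from the reactant at its lowest located minimum, by 0.4 kcal/mol, which counts as about the same. The second replaces both functional and basis set. In electronic energy in the gas phase, the change from B3LYP-D3(BJ)/def2-SVP to ωB97M-V/def2-TZVP//B3LYP-D3(BJ)/def2-SVP lowers the barrier, counted from the reactant at its lowest located minimum, by 1.3 kcal/mol.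

Now the barriers themselves, in the same order. In the calculation, the open cation faces a barrier in electronic energy above the reactant at its lowest located minimum at B3LYP-D3(BJ)/def2-SVP in the gas phase that comes to 18.7 kcal/mol. The same structures have a barrier in electronic energy above the reactant at its lowest located minimum at B3LYP-D3(BJ)/6-31G(d)//B3LYP-D3(BJ)/def2-SVP in the gas phase that comes to 18.4 kcal/mol. They also have a barrier in electronic energy above the reactant at its lowest located minimum at ωB97M-V/def2-TZVP//B3LYP-D3(BJ)/def2-SVP in the gas phase that comes to 17.4 kcal/mol.

The last question concerns the two sides of the arrow, the open cation and the cyclic one. The ring closure comes with a -10.9 kcal/mol reaction energy in electronic energy between the separate, relaxed molecules of the two sides at B3LYP-D3(BJ)/def2-SVP in the gas phase. The same pair of minima has a -10.6 kcal/mol reaction energy in electronic energy between the separate, relaxed molecules of the two sides at B3LYP-D3(BJ)/6-31G(d)//B3LYP-D3(BJ)/def2-SVP in the gas phase. That pair also has a -14.1 kcal/mol reaction energy in electronic energy between the separate, relaxed molecules of the two sides at ωB97M-V/def2-TZVP//B3LYP-D3(BJ)/def2-SVP in the gas phase.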